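Bonds to account for in `ClC(Cl)(Cl)[C:9](=[NH:4])[O:2][CH2:8]/[CH:7]=[CH:3]/C1OCCO1>>ClC(Cl)(Cl)[C:9]([NH:4][C@@H:3](C1OCCO1)[CH:7]=[CH2:8])=[O:2]`: N4-C3 forms and O2-C8 breaks.

As drawn, from left to right, this step is a [3,3]-sigmatropic rearrangement of an allylic imidate to an amide (the Overman type).

Notes on the left side, `[NH:4]=[C:9]([O:2][CH2:8]/[CH:7]=[CH:3]/C1OCCO1)C(Cl)(Cl)Cl`, the imidate. C9 carries a trichloromethyl group, a double bond to N4 and a single bond to O2. N4 has one hydrogen on it. O2 is also bonded to C8, a methylene carbon, and C8 is bonded to C7. C7 is double-bonded to C3, with C8 and the ring substituent on C3 drawn trans across that double bond. C3 carries one hydrogen and that ring substituent: a five-membered ring of three carbons and two oxygens, attached through the ring carbon that is bonded to both oxygens.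

Now the right side, `[CH2:8]=[CH:7][C@@H:3]([NH:4][C:9](=[O:2])C(Cl)(Cl)Cl)C1OCCO1`, the amide. C9-O2 rises to a double bond, and O2 has C9 as its only neighbour. N4-C9 drops to a single bond, and N4 has three neighbours: C9, C3 and its hydrogen. Along the carbon chain, C7-C3 drops to a single bond and C8-C7 rises to a double bond. C8 is then a methylene end. C3 has four different neighbours: N4, C7, the ring carbon bonded to both oxygens, and its hydrogen. That makes C3 a stereocentre, drawn with one defined configuration. The left side has no stereocentre drawn.

A reaction energy is the difference between the reactant and the product, each at its lowest located minimum; electronic energies in the gas phase are used throughout; the geometries come from B3LYP-D3(BJ)/def2-SVP and stay the same at both levels.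

The reaction energy of this step is -21.8 kcal/mol at B3LYP-D3(BJ)/def2-SVP, -19.0 kcal/mol at B3LYP-D3(BJ)/def2-TZVP; the shift is +2.8 kcal/mol.

For this class (279 counted steps), the median shift is +1.6 kcal/mol and eight of ten fall between +0.6 kcal/mol and +2.5 kcal/mol; this step, one of those counted, lies over that span.

With a further step of this class in hand, add 1.6 kcal/mol to the value at B3LYP-D3(BJ)/def2-SVP, and the result estimates its reaction energy at B3LYP-D3(BJ)/def2-TZVP, allowing 1.0 kcal/mol (how far the span above reaches from its median); it is the shift's spread that the margin measures: how near either level comes to the true value is another matter.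

This step by the rule: -21.8 kcal/mol plus 1.6 kcal/mol comes to -20.2 kcal/mol, where B3LYP-D3(BJ)/def2-TZVP gives -19.0 kcal/mol, a gap of 1.2 kcal/mol, outside the margin.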